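Start with what is drawn. `CC[CH:8]=[N+:1]=[N-:6]` is a diazo compound: C8 carries an ethyl group and one hydrogen, and N1 sits between C8 and the terminal N6. `c1coc([C:5]#[CH:4])n1` is a terminal alkyne: C4 carries only its hydrogen, and C5 carries an oxazole ring, joined through the ring carbon that lies between the ring oxygen and the ring nitrogen. One reacting end of each partner bears a substituent, C8 on one side and C5 on the other, while N6 and C4 bear none. The new ring has five atoms: C8, N1, N6 and the two alkyne carbons. There are two ways to line the partners up.

Way one is the substituted carbon at nitrogen path: `CC[CH:8]=[N+:1]=[N-:6].c1coc([C:5]#[CH:4])n1>>CC[C@@H:8]1[N:1]=[N:6][C:5](c2ncco2)=[CH:4]1`. Here C8-C4 forms and N6-C5 forms, and the product `CC[C@H:8]1[CH:4]=[C:5](c2ncco2)[N:6]=[N:1]1` has the oxazole-bearing carbon bonded to N6. Way two is the substituted carbon at carbon path: `CC[CH:8]=[N+:1]=[N-:6].c1coc([C:5]#[CH:4])n1>>CC[C@@H:8]1[N:1]=[N:6][CH:4]=[C:5]1c1ncco1`. Here C8-C5 forms and N6-C4 forms, and in `CC[C@@H:8]1[N:1]=[N:6][CH:4]=[C:5]1c1ncco1` the oxazole-bearing carbon is bonded to C8, the carbon with the ethyl group. On either way C8-N1 drops to a single bond. C4-C5, drawn triple in the alkyne, is drawn double in both products.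

The forecaster reasoned that the filled orbital of the diazo partner would be concentrated on C8. It reasoned that C8 would be the nucleophilic end too. The forecaster argued that the oxazole ring would pull density out of the triple bond. It expected the larger lobe of the empty orbital on C4. The best orbital match should then join C8 to C4 and leave N6 to bond with C5. The forecaster thought that joining C8 and its ethyl group to C5 and its ring would also cost energy. The forecaster expected that the substituted carbon at nitrogen path would have the lower barrier, and it guessed a definite size for the gap.

Energies enter here: energies are given in electronic energy at ωB97M-V/def2-TZVP//B3LYP-D3(BJ)/def2-SVP in the gas phase, unless something else is named, and a barrier is counted from the separated molecules. The blind forecast that the substituted carbon at nitrogen path would have the lower barrier does not hold: the barrier in electronic energy above the separated molecules at ωB97M-V/def2-TZVP//B3LYP-D3(BJ)/def2-SVP in the gas phase on the substituted carbon at carbon path, 8.4 kcal/mol, is lower than that on the substituted carbon at nitrogen path, 10.9 kcal/mol. As for the size of the separation, the blind forecast of 3.0 kcal/mol for the gap by which the substituted carbon at nitrogen path would lie below the other, both barriers taken in electronic energy above the separated molecules at ωB97M-V/def2-TZVP//B3LYP-D3(BJ)/def2-SVP in the gas phase, came out 5.5 kcal/mol too large.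

Now the call on the fork. In the calculation, the substituted carbon at carbon path is favoured over the substituted carbon at nitrogen path, of the paths computed. Put as a single gap, the barrier in electronic energy above the separated molecules at ωB97M-V/def2-TZVP//B3LYP-D3(BJ)/def2-SVP in the gas phase of the substituted carbon at carbon path lies 2.5 kcal/mol below that of the substituted carbon at nitrogen path.

Turning to the two ring products, the reaction energy in electronic energy between the separate, relaxed molecules of the two sides at ωB97M-V/def2-TZVP//B3LYP-D3(BJ)/def2-SVP in the gas phase on the substituted carbon at carbon path, -64.9 kcal/mol, is lower than that on the substituted carbon at nitrogen path, -62.1 kcal/mol.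

What does each saddle point look like? In both, the reacting atoms form a ring of five atoms. Bond orders are Wiberg bond orders in the IAO basis and charges are IAO charges, at B3LYP-D3(BJ)/def2-SVP. On position along the path, the transition state is early in both paths. The two paths are about the same in the mean share of their change in bond order that the two forming bonds have made, the charge on C8 and the charge on N6, all at the transition state.

Next, what sets the two saddle points apart, one question at a time. On the timing of the forming bonds, the synchronicity at the transition state of the substituted carbon at carbon path, 0.88, is larger than that at the transition state of the substituted carbon at nitrogen path, 0.66. Looking bond by bond, at the transition state of the substituted carbon at nitrogen path, C8-C4 is further along than N6-C5.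

Then the alkyne carbons. The substituted carbon at nitrogen path has C4 with a charge of -0.20 e at the transition state of the substituted carbon at nitrogen path and C5 with a charge of -0.08 e. The substituted carbon at carbon path has C5 with a charge of -0.10 e at the transition state of the substituted carbon at carbon path and C4 with a charge of -0.21 e.

Last, the barrier pair at the geometry's own level: the barrier in electronic energy above the separated molecules at B3LYP-D3(BJ)/def2-SVP in the gas phase on the substituted carbon at carbon path, 4.9 kcal/mol, is lower than that on the substituted carbon at nitrogen path, 7.3 kcal/mol.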